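`CNC[C:7](C)(N)[CH2:4][NH2:6]`

Which groups sit at the reacting atoms? The reactant is an open-chain molecule with three nitrogen atoms. C4 is a methylene carbon: it bears the amino group with N6 and two hydrogens, one of them H4. C7, its neighbour, bears no hydrogen: it carries an amino group, a methyl group and a methylene group bonded to a methylamino group. The reaction as drawn is `CNC[C:7](C)(N)[CH2:4][NH2:6]>>[NH2+:6]=[CH-:4].CNC[CH:7](C)N`.

The steps classed with this one are steps that start from one molecule, taken from two public data sets and computed anew; they share one pattern of bonds with it: a carbon-hydrogen bond forms, a carbon-carbon bond breaks, a carbon-hydrogen bond breaks and a carbon-nitrogen single bond becomes a double bond. Of a structure only the changing bonds, and which of them have an atom in common, decide on membership; 10 non-hydrogen atoms is the largest member's size.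

Which bonds change between the named atoms? C7-H4 forms. C4-H4 breaks, and C7-C4 breaks. C4-N6 rises to a double bond. C4 is an atom of three of these bonds, C7 and H4 of two each, and N6 of one. One molecule gives two products.

Which atoms make up the ring at the saddle point? C7, C4 and H4 form a ring of three there, and N6 lies outside it.

What is new in the products? One is a species with two non-hydrogen atoms, a carbon-nitrogen double bond, a formal negative charge on C4, which keeps one hydrogen, and a formal positive charge on N6, which keeps two. The other is a diamine in which C7 bears the former H4 where C4 stood.

One level throughout, B3LYP-D3(BJ)/def2-SVP, geometries and harmonic frequencies included; 298.15 K, an ideal gas at 1 atm; in this class one molecule passes through the saddle point; each barrier is taken from the minimum at the reactant end of the path. Three terms lead from the electronic barrier to the free energy of activation: zero-point energy, thermal enthalpy, and minus the temperature times the entropy, each as a change. For this step the calculation gives 74.5 kcal/mol in electronic energy and 68.5 kcal/mol in free energy: its correction is -6.0 kcal/mol. The entropy term alone comes to -1.7 kcal/mol: a single molecule keeps its translation and nearly all its rotation on the way to the saddle point. -5.5 kcal/mol is the median correction over 89 of the class's steps, and -6.4 kcal/mol to -4.3 kcal/mol holds four in five of them; the step told here lies inside that range. For a further step of the class: its electronic barrier less 5.5 kcal/mol, margin 1.2 kcal/mol: enough in at least four of five counted steps. For this step the median correction gives 69.0 kcal/mol, the computed barrier 68.5 kcal/mol: a gap of 0.5 kcal/mol, inside the margin. With the geometries unchanged, a better level, ωB97M-V/def2-TZVP, gives this step an electronic barrier of 82.5 kcal/mol.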